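`N#CC[N:3]=[N+:6]=[N-:2].CC(=O)[C:7]#[CH:9]`

Two groups frame this case: a cyanomethyl group on the azide nitrogen N3 and an acetyl group on the alkyne carbon C7, as the labelled reaction shows: `N#CC[N:3]=[N+:6]=[N-:2].CC(=O)[C:7]#[CH:9]>>CC(=O)[c:7]1[n:2][n:6][n:3](CC#N)[cH:9]1`. The step drawn here, read from left to right, is a 1,3-dipolar cycloaddition of an azide to an alkyne. The first reactant is an organic azide, a chain of three nitrogen atoms. N3 carries the methylene carbon of the cyanomethyl group, whose other end is the cyano group; N6 is the central atom, with a formal positive charge; N2 is the terminal atom, with a formal negative charge and no substituent. The second reactant is a terminal alkyne. C7 is joined to C9 by the triple bond and carries the carbonyl carbon of the acetyl group, which in turn bears a methyl group and the carbonyl oxygen. C9 carries a single hydrogen. The cyano group and the carbonyl group stand on the drawn product as they stand on the reactants. Two bonds form, and each joins an end of the azide to an end of the alkyne: N3-C9 links the substituted nitrogen to the hydrogen-bearing carbon, and N2-C7 links the terminal nitrogen to the acetyl-bearing carbon. N3-N6 and N6-N2, drawn as double bonds in the azide, remain as ring bonds, and so does C9-C7, drawn as a triple bond in the alkyne. The product has a new five-membered triazole ring of C7, N2, N6, N3 and C9: N3 now bears the cyanomethyl group, C7 the acetyl group and C9 its hydrogen, and the formal charges of the azide are gone. The geometries come from B3LYP-D3(BJ)/def2-SVP; the barriers, electronic energies in the gas phase, count from the separated molecules. Between M06-2X/def2-TZVP and ωB97M-V/def2-TZVP this step's barrier moves by -2.4 kcal/mol: from 18.6 kcal/mol to 16.2 kcal/mol. In its class, 131 steps computed alike, the same change comes to -2.7 kcal/mol in the median and to between -3.2 kcal/mol and -2.3 kcal/mol in eight of ten: this step lies inside that span. What to allow for on a next step of this class computed alike: 0.5 kcal/mol around the barrier at M06-2X/def2-TZVP with the class's median added, as in eight of ten or more of these steps. For this step too the sum came within the allowance: 15.9 kcal/mol, 0.3 kcal/mol from its barrier at ωB97M-V/def2-TZVP; taken as it is, the barrier at M06-2X/def2-TZVP misses that at ωB97M-V/def2-TZVP by 2.4 kcal/mol; this step is one of the 131 steps counted.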